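In the labelled reaction `Fc1cccc(/[CH:6]=[CH:8]/[CH2:9][N:3]=[N+:7]=[N-:2])c1>>Fc1cccc([C@@H:6]([N:2]=[N+:7]=[N-:3])[CH:8]=[CH2:9])c1`, C6 carries a hydrogen and the benzene ring with its single fluorine, and it is joined by a double bond to C8. C8 bears one hydrogen and leads on to the methylene carbon C9. The azide group hangs from C9 through N3, with N7 at its centre and N2 at its free end.

Which bonds must change between the two sides? N2-C6 forms and N3-C9 breaks, in the same step. C9-C8 rises to a double bond, and C8-C6 drops to a single bond. The azide group ends up attached through N2, and C9 becomes the terminal methylene of a vinyl group.

As drawn, from left to right, this step is a [3,3]-sigmatropic shift of an allylic azide (Winstein rearrangement).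

How high is the saddle point between these two structures, and what becomes of that figure as the kind of energy changes? A convention comes first. Unless something else is named, an energy here is an electronic energy at ωB97M-V/def2-TZVP on geometries from B3LYP-D3(BJ)/def2-SVP in the gas phase, and a barrier is counted from the reactant at its lowest located minimum. The step then has a 28.1 kcal/mol barrier in electronic energy above the reactant at its lowest located minimum at ωB97M-V/def2-TZVP//B3LYP-D3(BJ)/def2-SVP in the gas phase.

What does the zero-point term do to this figure? Going from electronic energy to electronic energy with zero-point energy at B3LYP-D3(BJ)/def2-SVP in the gas phase lowers the barrier, counted from the reactant at its lowest located minimum, by 1.4 kcal/mol. The step now stands at a 26.7 kcal/mol barrier in electronic energy with zero-point energy above the reactant at its lowest located minimum at ωB97M-V/def2-TZVP//B3LYP-D3(BJ)/def2-SVP in the gas phase.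

Does passing to enthalpy move it further? Going from electronic energy to enthalpy at B3LYP-D3(BJ)/def2-SVP in the gas phase lowers the barrier, counted from the reactant at its lowest located minimum, by 1.8 kcal/mol. The calculation places the step at a 26.3 kcal/mol barrier in enthalpy above the reactant at its lowest located minimum at ωB97M-V/def2-TZVP//B3LYP-D3(BJ)/def2-SVP in the gas phase.

The next quantity is the one that enters the rate of a step. What does this kind of energy give here? Going from electronic energy to free energy (harmonic, 1 atm) at B3LYP-D3(BJ)/def2-SVP in the gas phase moves the barrier, counted from the reactant at its lowest located minimum, by 0.0 kcal/mol, which counts as about the same. The saddle point carries a 28.1 kcal/mol barrier in free energy (harmonic, 1 atm) above the reactant at its lowest located minimum at ωB97M-V/def2-TZVP//B3LYP-D3(BJ)/def2-SVP in the gas phase.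

How far does the treatment of the low modes matter? Going from electronic energy to free energy (low modes after Grimme, 1 atm) at B3LYP-D3(BJ)/def2-SVP in the gas phase moves the barrier, counted from the reactant at its lowest located minimum, by 0.6 kcal/mol, which counts as about the same. The step comes out with a 27.5 kcal/mol barrier in free energy (low modes after Grimme, 1 atm) above the reactant at its lowest located minimum at ωB97M-V/def2-TZVP//B3LYP-D3(BJ)/def2-SVP in the gas phase.

One choice remains open, the standard state. With harmonic modes the step has a 28.1 kcal/mol barrier in free energy (harmonic, 1 M) above the reactant at its lowest located minimum at ωB97M-V/def2-TZVP//B3LYP-D3(BJ)/def2-SVP in the gas phase. With the low modes after Grimme it has a 27.5 kcal/mol barrier in free energy (low modes after Grimme, 1 M) above the reactant at its lowest located minimum at ωB97M-V/def2-TZVP//B3LYP-D3(BJ)/def2-SVP in the gas phase.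

Where does the step lead? The path closes with a 4.3 kcal/mol reaction energy in electronic energy between the minima at the two ends of the path at B3LYP-D3(BJ)/def2-SVP in the gas phase. The step carries a 2.5 kcal/mol reaction energy in electronic energy between the minima at the two ends of the path at ωB97M-V/def2-TZVP//B3LYP-D3(BJ)/def2-SVP in the gas phase.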